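On the board stand the two partners and their product: `Cl[Si:6]Cl.Brc1ccc([SiH3:8])cc1>>Cl[SiH:6](Cl)[SiH2:8]c1ccc(Br)cc1`. Si6 carries two chlorine atoms and nothing else. Si8 carries H8, two other hydrogens and a benzene ring, and that ring has a bromine across from the silicon. Reading from left to right, the Si6-Si8 bond forms, the Si6-H8 bond forms, and the Si8-H8 bond breaks. On the right, Si6 holds both chlorines, the former H8 and Si8, while Si8 keeps its other two hydrogens and the ring. The carbon-bromine bond, the ring bonds and the silicon-chlorine bonds stay as drawn. The step drawn here, read from left to right, is an insertion of a silylene into the Si-H bond of a hydrosilane.

We want a barrier for this step, at levels we can name. The saddle point and the minima on both sides are optimised at B3LYP-D3(BJ)/def2-SVP in the gas phase, and every other level we write up here is a single point on those geometries. What is open? How high is the saddle point above the complex of the two partners at the geometry's own level? What does each of the other levels give for it? And what do the two ends of the path come to at each level?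

For all that follows, energies are given in electronic energy at B3LYP-D3(BJ)/def2-SVP in the gas phase and a barrier is counted from the complex of the two partners, unless something else is named.

The geometry's own level gives a barrier of 24.7 kcal/mol at B3LYP-D3(BJ)/def2-SVP in the gas phase, in electronic energy, above the complex of the two partners. We change the basis set and write down a barrier of 24.0 kcal/mol at B3LYP-D3(BJ)/6-31G(d)//B3LYP-D3(BJ)/def2-SVP in the gas phase, in electronic energy, above the complex of the two partners. The next single point carries a new functional name, and the calculation gives a barrier of 21.0 kcal/mol at M06-2X/def2-TZVP//B3LYP-D3(BJ)/def2-SVP in the gas phase, in electronic energy, above the complex of the two partners. The remaining entry on our row is a barrier of 16.2 kcal/mol at PBE0-D3(BJ)/def2-TZVP//B3LYP-D3(BJ)/def2-SVP in the gas phase, in electronic energy, above the complex of the two partners.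

Now the two ends of the path, in the same order of levels. The geometry's own level has a -25.8 kcal/mol reaction energy at B3LYP-D3(BJ)/def2-SVP in the gas phase, in electronic energy, between the minima at the two ends of the path. With the other basis set we write a -27.4 kcal/mol reaction energy at B3LYP-D3(BJ)/6-31G(d)//B3LYP-D3(BJ)/def2-SVP in the gas phase, in electronic energy, between the minima at the two ends of the path. The next entry is a -28.2 kcal/mol reaction energy at M06-2X/def2-TZVP//B3LYP-D3(BJ)/def2-SVP in the gas phase, in electronic energy, between the minima at the two ends of the path. The row closes with a -32.2 kcal/mol reaction energy at PBE0-D3(BJ)/def2-TZVP//B3LYP-D3(BJ)/def2-SVP in the gas phase, in electronic energy, between the minima at the two ends of the path.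

We return to the barrier and set each single point against the geometry's own level, keeping the same order on the board. With B3LYP-D3(BJ)/def2-SVP as the reference, B3LYP-D3(BJ)/6-31G(d)//B3LYP-D3(BJ)/def2-SVP moves the barrier, counted from the complex of the two partners, by no more than 0.7 kcal/mol, in electronic energy in the gas phase: the two values count as about the same. For the next entry on the row, with B3LYP-D3(BJ)/def2-SVP as the reference, M06-2X/def2-TZVP//B3LYP-D3(BJ)/def2-SVP gives a barrier, counted from the complex of the two partners, that is 3.7 kcal/mol lower, in electronic energy in the gas phase. And for the remaining entry, with B3LYP-D3(BJ)/def2-SVP as the reference, PBE0-D3(BJ)/def2-TZVP//B3LYP-D3(BJ)/def2-SVP gives a barrier, counted from the complex of the two partners, that is 8.5 kcal/mol lower, in electronic energy in the gas phase.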